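Bonds to make in `C=C[N:9]=[N+:1]=[N-:3].C1COC(C[C:8]#[CH:4])O1>>C=C[n:9]1[n:1][n:3][cH:4][c:8]1CC1OCCO1`: N9-C8, from the substituted azide nitrogen to the internal alkyne carbon, and N3-C4, from the terminal azide nitrogen to the alkyne's terminal carbon. No bond has to break outright: N9-N1 drops to a single bond in the drawn ring, and the triple bond C8-C4 becomes a double bond. One molecule is a vinyl azide: N9 carries the vinyl group and is doubly bonded to N1, the central nitrogen with the formal plus charge, and N3 at the end of the chain carries the formal minus charge. The partner is a terminal alkyne: C4 bears a hydrogen, and C8 carries a methylene group, whose other bond runs to the acetal carbon of a five-membered ring with two oxygens. New in the product is a five-membered ring of N9, N1, N3, C4 and C8, in which C4 bears its hydrogen and N9 and C8 each bear their substituent.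

The numbers of 52 reactions of our own computing, each, as drawn, a 1,3-dipolar cycloaddition of an azide to an alkyne, stand together on a card (a summary in numbers, counted over reactions of one class) of this reaction's class; these reactions all pair an azide with a terminal alkyne; the card takes, of each reaction, the path that bonds the substituted carbon of the alkyne to the substituted nitrogen of the azide. What changes across the card's reactions: the group on the azide's nitrogen and the group on the methylene carbon beside a terminal triple bond; apart from that they are drawn alike. Measured from the separated molecules, every barrier here is an electronic energy at ωB97M-V/def2-TZVP//B3LYP-D3(BJ)/def2-SVP in the gas phase. Eight of ten barriers of the card lie between 16.4 kcal/mol and 19.3 kcal/mol; the median is 18.0 kcal/mol. As an estimate for a member left out, the median of the others has a mean absolute error of 1.1 kcal/mol; for 88% of the members it lies within two kcal/mol. The card's estimate for this reaction, made without it, comes to 18.0 kcal/mol. This reaction's barrier from the calculation itself is 19.1 kcal/mol. That lies inside the span of the card's middle eight tenths. The estimate missed by 1.1 kcal/mol, too low; that is about as large as the card's mean error of 1.1 kcal/mol. At the saddle point, the card has N9-C8 between 2.20 Å and 2.25 Å in eight of ten reactions and estimates 2.23 Å; calculated: 2.27 Å; the card has N3-C4 between 2.10 Å and 2.16 Å in eight of ten reactions and estimates 2.12 Å; calculated: 2.12 Å. N9-C8 is the longer of the two forming bonds in the card's estimate and in the calculation alike.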